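`C[N-:8][N+:6]#[C:9]C(F)(F)F.CC(=O)N[C:5](C)=[CH2:1]`

Two bonds have to be made in this step, C9-C5 and N8-C1: `C[N-:8][N+:6]#[C:9]C(F)(F)F.CC(=O)N[C:5](C)=[CH2:1]>>CC(=O)N[C@:5]1(C)[C:9](C(F)(F)F)=[N:6][N:8](C)[CH2:1]1`. Looking at it as a synthetic chemist, I start with what sits where. In the first molecule, C9 carries the trifluoromethyl group and N8 carries a methyl group, with N6 between them. In the second molecule, C5 carries a methyl group and the nitrogen of the amide, and C1 is the methylene end. No bond has to break outright. C5-C1 drops to a single bond, and C9-N6, drawn triple on the left, is drawn double on the right. The product holds a ring of five atoms: C5, C9, N6, N8 and C1. The step drawn here, read from left to right, is a 1,3-dipolar cycloaddition of a nitrile imine to an alkene.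

At the saddle point the reacting atoms form a ring of five atoms. That saddle point and the minima on both sides were optimised at B3LYP-D3(BJ)/def2-SVP, and every other level here is a single point on those geometries. When I meet a barrier for a step like this in a paper, I want to know which level stands behind it. How far does the number differ from level to level? And what becomes of the reaction energy?

The setting, unless another is named: electronic energy, B3LYP-D3(BJ)/def2-SVP, the gas phase, with a barrier measured from the complex of the two partners.

Start with the dispersion term of the geometry's own level: at B3LYP-D3(BJ)/def2-SVP, in electronic energy, the D3(BJ) dispersion term lowers the barrier, counted from the complex of the two partners, by 1.8 kcal/mol. Then comes a single point in another basis set: from B3LYP-D3(BJ)/def2-SVP to B3LYP/6-31G(d)//B3LYP-D3(BJ)/def2-SVP the barrier, counted from the complex of the two partners, rises by 1.3 kcal/mol (this shift includes the effect of dropping the dispersion correction); both barriers are in electronic energy in the gas phase. With that same basis set and another functional, from B3LYP-D3(BJ)/def2-SVP to M06-2X/6-31G(d)//B3LYP-D3(BJ)/def2-SVP the barrier, counted from the complex of the two partners, rises by 2.0 kcal/mol; both barriers are in electronic energy in the gas phase. Back in the basis set of the geometry, from B3LYP-D3(BJ)/def2-SVP to ωB97X-D/def2-SVP//B3LYP-D3(BJ)/def2-SVP the barrier, counted from the complex of the two partners, rises by 2.2 kcal/mol; both barriers are in electronic energy in the gas phase. The remaining single point has a new functional and a new basis set: from B3LYP-D3(BJ)/def2-SVP to PBE0-D3(BJ)/def2-TZVP//B3LYP-D3(BJ)/def2-SVP the barrier, counted from the complex of the two partners, moves by 0.8 kcal/mol: the two values count as about the same; both barriers are in electronic energy in the gas phase.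

What do the barriers themselves come to, taken in the same order? The starting value, from the optimised structures themselves, is a 15.0 kcal/mol barrier at B3LYP-D3(BJ)/def2-SVP in the gas phase, in electronic energy, above the complex of the two partners. Taking out the dispersion term leaves a 16.8 kcal/mol barrier at B3LYP/def2-SVP//B3LYP-D3(BJ)/def2-SVP in the gas phase, in electronic energy, above the complex of the two partners. The next entry is a 16.3 kcal/mol barrier at B3LYP/6-31G(d)//B3LYP-D3(BJ)/def2-SVP in the gas phase, in electronic energy, above the complex of the two partners. Beside it stands a 17.0 kcal/mol barrier at M06-2X/6-31G(d)//B3LYP-D3(BJ)/def2-SVP in the gas phase, in electronic energy, above the complex of the two partners. Then comes a 17.2 kcal/mol barrier at ωB97X-D/def2-SVP//B3LYP-D3(BJ)/def2-SVP in the gas phase, in electronic energy, above the complex of the two partners. The closing entry is a 14.2 kcal/mol barrier at PBE0-D3(BJ)/def2-TZVP//B3LYP-D3(BJ)/def2-SVP in the gas phase, in electronic energy, above the complex of the two partners.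

Now the two ends of the path, in the same order of levels. The starting value is a -54.4 kcal/mol reaction energy at B3LYP-D3(BJ)/def2-SVP in the gas phase, in electronic energy, between the minima at the two ends of the path. Taking out the dispersion term leaves a -52.0 kcal/mol reaction energy at B3LYP/def2-SVP//B3LYP-D3(BJ)/def2-SVP in the gas phase, in electronic energy, between the minima at the two ends of the path. The next entry is a -51.7 kcal/mol reaction energy at B3LYP/6-31G(d)//B3LYP-D3(BJ)/def2-SVP in the gas phase, in electronic energy, between the minima at the two ends of the path. Beside it stands a -63.8 kcal/mol reaction energy at M06-2X/6-31G(d)//B3LYP-D3(BJ)/def2-SVP in the gas phase, in electronic energy, between the minima at the two ends of the path. Then comes a -64.8 kcal/mol reaction energy at ωB97X-D/def2-SVP//B3LYP-D3(BJ)/def2-SVP in the gas phase, in electronic energy, between the minima at the two ends of the path. The closing entry is a -59.7 kcal/mol reaction energy at PBE0-D3(BJ)/def2-TZVP//B3LYP-D3(BJ)/def2-SVP in the gas phase, in electronic energy, between the minima at the two ends of the path.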